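`C[Si](C)(C)[N:3]=[N+:7]=[N-:9].CC(=O)O[CH:2]=[CH2:5]`

What does exchanging the group on N3 of an azide do to its ring closure with the alkene `[CH2:5]=[CH:2]OC(C)=O`?

Let us begin with what the drawings tell us. In `C[Si](C)(C)[N:3]=[N+:7]=[N-:9]` the trimethylsilyl group sits on N3, and in `[N-:9]=[N+:7]=[N:3]c1ccc(C(F)(F)F)cc1` the 4-(trifluoromethyl)phenyl group sits on that same atom. The alkene is the same in both reactions, and C2 carries its acetoxy group while C5 is its methylene end. N3-C2 forms at one end of the azide and N9-C5 forms at the other. The varied group therefore stands directly on an atom that gains a new bond.

Before any numbers, consider what a forecaster made of these structures. The forecaster reasoned that the ester oxygen would push density into the double bond and that the azide would act as the acceptor. The forecaster expected the trifluoromethyl group to withdraw density through the ring and make that azide a better acceptor. The forecaster judged that silicon would donate into N3 and make the silyl azide a poorer acceptor. It expected the three methyl groups on silicon to add repulsion beside the forming bond to C2. The forecaster concluded that the 4-(trifluoromethyl)phenyl azide would have the lower barrier. It guessed the size of the gap as well.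

The level is ωB97M-V/def2-TZVP//B3LYP-D3(BJ)/def2-SVP in the gas phase and the energies are given in electronic energy, unless something else is named; a barrier is counted from the separated molecules. The blind forecast that the 4-(trifluoromethyl)phenyl member would have the lower barrier holds: the barrier in electronic energy above the separated molecules at ωB97M-V/def2-TZVP//B3LYP-D3(BJ)/def2-SVP in the gas phase for the 4-(trifluoromethyl)phenyl member, 16.7 kcal/mol, is lower than that for the trimethylsilyl member, 20.4 kcal/mol. With the group on N3 exchanged, the barrier in electronic energy above the separated molecules at ωB97M-V/def2-TZVP//B3LYP-D3(BJ)/def2-SVP in the gas phase of the trimethylsilyl member lies 3.7 kcal/mol above that of the 4-(trifluoromethyl)phenyl member. The blind forecast of 3.0 kcal/mol for the gap by which the 4-(trifluoromethyl)phenyl member would lie below the other, both barriers taken in electronic energy above the separated molecules at ωB97M-V/def2-TZVP//B3LYP-D3(BJ)/def2-SVP in the gas phase, came out 0.7 kcal/mol too small, which counts as a hit.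

Now let us go through the two transition states one bond at a time. Bond orders are Wiberg bond orders in the IAO basis, at B3LYP-D3(BJ)/def2-SVP. The group stands on N3. The next bond to ask about is N3-C2. N3-C2 at the transition state of the trimethylsilyl member, 2.11 Å, is shorter than that bond at the transition state of the 4-(trifluoromethyl)phenyl member, 2.21 Å. How far has that bond come? The share of its change in bond order that N3-C2 has made at the transition state of the 4-(trifluoromethyl)phenyl member, 29%, is smaller than that at the transition state of the trimethylsilyl member, 35%.

The other end of the azide comes next, with N9-C5. The two members are about the same in the N9-C5 distance and the share of its change in bond order that N9-C5 has made, all at the transition state. Within the silyl member, N3-C2 at the transition state of the trimethylsilyl member, 2.11 Å, is longer than N9-C5, 2.06 Å. Within the aryl member, N9-C5 at the transition state of the 4-(trifluoromethyl)phenyl member, 2.06 Å, is shorter than N3-C2, 2.21 Å. As for the place on the path, the transition state is early in both members.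

Then comes the end of the step, the closed rings `CC(=O)O[C@H]1CN=NN1[Si](C)(C)C` and `CC(=O)O[C@@H]1CN=NN1c1ccc(C(F)(F)F)cc1`. For these two closures, the reaction energy in electronic energy between the separate, relaxed molecules of the two sides at ωB97M-V/def2-TZVP//B3LYP-D3(BJ)/def2-SVP in the gas phase for the trimethylsilyl member, -30.0 kcal/mol, is higher than that for the 4-(trifluoromethyl)phenyl member, -35.1 kcal/mol.

Does the N3-C2 distance at the transition state go along with the barrier here?

In this pair the lower barrier in electronic energy above the separated molecules at ωB97M-V/def2-TZVP//B3LYP-D3(BJ)/def2-SVP in the gas phase goes with the longer N3-C2 distance at the transition state.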